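`O=[C:6]([CH:4]=[N+:9]=[N-:8])[CH2:1]C1CCCC1`

Bonds to make and break, by label: C1-C4 forms, C1-C6 breaks and C4-N9 breaks. In the same step C6-C4 rises to a double bond, and N9-N8 goes from the double bond as drawn to a triple bond. The whole change, labels on: `O=[C:6]([CH:4]=[N+:9]=[N-:8])[CH2:1]C1CCCC1>>[N:8]#[N:9].O=[C:6]=[CH:4][CH2:1]C1CCCC1`.

Now the reactant, `[N-]=[N+]=CC(=O)CC1CCCC1`, labelled `O=[C:6]([CH:4]=[N+:9]=[N-:8])[CH2:1]C1CCCC1`. Best read from the middle. C6 is the carbonyl carbon, with three neighbours: its oxygen, C4 and C1. C4 is the diazo carbon. It carries one hydrogen and is joined to N9, which bears the formal plus charge, and N9 is joined to the terminal N8, which bears the formal minus charge. C1 is a methylene carbon with two hydrogens, and its remaining neighbour is a ring carbon. That ring is a cyclopentane ring of five carbons, and none of its atoms has a label.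

Two products come out. One is `[N:8]#[N:9]`, molecular nitrogen, made of N8 and N9. The other is `O=C=CCC1CCCC1`, a ketene, labelled `O=[C:6]=[CH:4][CH2:1]C1CCCC1`. Note for later, where everything ends up: C6 keeps its oxygen and has just two neighbours now, that oxygen and C4. C4 keeps its hydrogen, has no nitrogen on it any more, and carries C1. C1 keeps its two hydrogens and the cyclopentyl group, and it sits on C4 in the product. The ring itself has no bond on the list of changes. Reading along the ketene chain: oxygen, C6, C4, C1, ring. Every carbon of the reactant stays in this one molecule, and the two nitrogens are the only atoms that leave. Neither product carries a formal charge as drawn.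

This reaction's class has a card, which rests on 56 reactions of our own computing; each is, as drawn, a Wolff rearrangement, and has a path that joins its two ends; all of them start from a diazoketone in which a primary carbon shifts (Wolff). The level is ωB97M-V/def2-TZVP//B3LYP-D3(BJ)/def2-SVP in the gas phase, the energies are electronic, and a barrier counts from the minimum at the reactant end of the path. The card's median barrier is 34.0 kcal/mol, and eight of ten of its barriers lie between 33.0 kcal/mol and 36.1 kcal/mol. With each member left out in turn, the median of the others misses its barrier by 1.0 kcal/mol on the mean and comes within two kcal/mol for 88% of them. For this reaction the estimate, the median of the other members, is 34.0 kcal/mol. Its calculated barrier is 33.4 kcal/mol. That lies inside the span of the card's middle eight tenths. The estimate came out 0.6 kcal/mol too high, a miss about as large as the card's mean error of 1.0 kcal/mol. At the saddle point, for C1-C4 the card's middle eight tenths run from 2.20 Å to 2.24 Å, the card's estimate is 2.22 Å, the calculated length 2.23 Å; for C1-C6 the card's middle eight tenths run from 1.59 Å to 1.64 Å, the card's estimate is 1.60 Å, the calculated length 1.59 Å; for C4-N9 the card's middle eight tenths run from 2.11 Å to 2.23 Å, the card's estimate is 2.19 Å, the calculated length 2.17 Å. As judged by how far its bonds have changed, the saddle point is early.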